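How high is the barrier to turning this amide about its central bond? The case is this molecule: `CO[c:8]1cc2c(n[c:2]1[NH:6][C:7](=[O:4])[c:5]1ccc(C(C)(C)C)c[cH:3]1)CCCCC2`. The moving part is C7-N6, where C7 carries O4 and a benzene ring bearing a tert-butyl group, and N6 carries H6 and C2 of a pyridine ring. No bond forms or breaks: this is a rotation around the carbon-nitrogen bond in an N-aryl amide. The pyridine ring also carries a methoxy group on C8 and is fused to a saturated carbon ring. OrbMol v2 (a neural network potential) provided both energies and geometries.

The forecaster worked from the drawing, the kind of step and a note on the starting form, with no number in hand. The forecaster took H6 on the side of O4 as the mark of the strained cis form, with the pyridine and benzoyl rings folded towards each other, and reasoned that at least one had to twist. It judged the end form, with C2 beside O4, to be the usual arrangement for a secondary amide, one that relieved the ring crowding and allowed better conjugation, although the ring nitrogen sitting near O4 gave some of that gain back. The methoxy oxygen on C8 seemed able to accept a hydrogen bond from H6 at both ends, for little net gain. The forecaster therefore placed the end below the start. It traced the barrier to breaking the overlap of the nitrogen lone pair with the carbonyl, an overlap already weakened by the electron-poor pyridine ring and the conjugating benzoyl ring, and it reduced the climb by the energy gap, as the path began from the higher cis form. At the saddle it pictured C7-N6 losing its partial double-bond character and stretching, with N6 pyramidalised.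

Energies are gas-phase electronic energy, counted from the first minimum. The path opens with a climb of 10.1 kcal/mol to the saddle point. The path was followed from a single starting conformer. The guess of 13.0 kcal/mol for the barrier ended up 2.9 kcal/mol too high. The second minimum sits 2.2 kcal/mol above the first. The guess of -4.0 kcal/mol for the end minus the start ended up 6.2 kcal/mol too low. The profile closes with a return barrier of 7.9 kcal/mol. OrbMol v2 imitates ωB97M-V in def2-TZVPD.

The side of O4 is held by H6 at the start and by C2 at the end. At the start the dihedral angle O4-C7-N6-H6 is about 10°, at the transition state 74°, at the end about 155°. At the start the torsion angle O4-C7-N6-C2 is about -155°, at the transition state -59°, at the end about 0°. At the saddle point both groups on N6 lean toward O4, one on each face of the carbonyl plane. C7-N6 is 1.38 Å at the start, 1.45 Å at the transition state and 1.38 Å at the end. The guess for the axis at the saddle point, 1.43 Å, ended up 0.02 Å too short. The sum of the three bond angles at N6 goes from 359° at the start to about 340° at the saddle point and to 356° at the end. C2-N6 turns as well on the way. At the start the departure from flat about C2-N6 is about 20°, at the transition state about 30°, at the end about 40°. The group joined through C7-C5 turns as well. The twist about C7-C5 (zero when flat) is about 40° at the start, about 10° in the transition structure and about 25° at the end. Just one of the two paths over the top was computed.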